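In the reactant `Brc1ccc(/[CH:2]=[CH:1]\[CH2:9][SiH3:4])cc1`, a para-bromophenyl ring sits on C2 and a silyl group with three hydrogens, its silicon labelled Si4, sits on C9. C2 and C1 are the two carbons of a carbon-carbon double bond, each carrying one hydrogen, and C1 is joined on its other side to C9, a methylene carbon. Across that double bond, the ring and C9 stand cis to each other. Along the chain, Si4 is attached to C9, C9 to C1 and C1 to C2, so the silicon atom and the ring-bearing carbon lie at opposite ends of a three-carbon unit. The bromine atom stands para to this chain on the benzene ring and is bonded to none of the reacting atoms. The reactant as drawn has no stereocentre.

In the reaction, the silyl group moves from one end of the three-carbon unit to the other. Si4-C2 forms, Si4-C9 breaks, C9-C1 rises to a double bond and C1-C2 drops to a single bond, all in the same step. The three hydrogens on silicon stay there. The product is `Brc1ccc([C@H:2]([SiH3:4])[CH:1]=[CH2:9])cc1`, an isomer of the reactant. In it, C2 carries a hydrogen, the para-bromophenyl ring, the silyl group and C1, which makes four different groups, and it is drawn as a single enantiomer. C1 keeps its hydrogen and is now the inner carbon of a vinyl group, while C9 is its terminal methylene carbon. The carbon-carbon double bond, attached directly to the ring in the reactant, is separated from the ring by C2 in the product.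

As drawn, this reaction is a 1,3-silyl shift of an allylsilane; a card of that class is counted over 33 such reactions that we have computed ourselves, each with a path that joins its two ends; all of them start from an (E)- or (Z)-3-substituted allylsilane with three hydrogens on silicon, an (E)-3-substituted allyldimethylsilane, or an (E)-crotylsilane with two hydrogens and an aryl or tert-butyl group on silicon; the same holds of this reaction, which is not one of them. Energies are electronic energies at ωB97M-V/def2-TZVP//B3LYP-D3(BJ)/def2-SVP in the gas phase; a barrier counts from the minimum at the reactant end of the path. The card's barriers have a median of 47.1 kcal/mol, which is the card's estimate for this reaction; eight of ten lie between 45.4 kcal/mol and 49.9 kcal/mol. Tried on its own members, each left out in turn, the median of the others misses the calculated barrier by 1.8 kcal/mol on the mean; 76% of these estimates lie within two kcal/mol. This reaction's barrier from the calculation itself is 47.7 kcal/mol. That lies inside the span of the card's middle eight tenths. The estimate came out 0.6 kcal/mol too low, a miss smaller than the card's mean error of 1.8 kcal/mol. At the saddle point, for Si4-C2 eight of ten of the card's reactions have 2.29 Å to 2.40 Å; their median, the estimate, is 2.36 Å, and the calculation gives 2.40 Å, 0.04 Å from it; for Si4-C9 eight of ten of the card's reactions have 2.33 Å to 2.49 Å; their median, the estimate, is 2.37 Å, and the calculation gives 2.42 Å, 0.05 Å from it. Judged by how far the bond changes have come, the transition state is central.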